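Start with what is drawn, the way one reads any scheme: `c1ccc([C@]23OC[C@H]([OH:2])CN3C(CC2)=O)cc1.Cn1cc[n+:7]([C:3](C)=O)c1.CC(=O)[O-:1]>>c1cccc(c1)[C@]12N(C[C@@H]([O:2][C:3](C)=O)CO1)C(CC2)=O.O=C(C)[OH:1].Cn1c[n:7]cc1`. Three partners stand on the left. The substrate `C1(=O)N2C[C@@H]([OH:2])CO[C@]2(CC1)c1ccccc1` has a five-membered lactam ring fused to a six-membered ring, with a phenyl group on the carbon shared by the ring oxygen and the lactam nitrogen. Its free hydroxyl group, O2 with H2, sits on the six-membered ring. The acetyl methylimidazolium `c1n(c[n+:7]([C:3](C)=O)c1)C` carries a formal positive charge, and its acetyl carbon C3 is bonded to the ring nitrogen N7. The acetate `[O-:1]C(C)=O` carries the negative charge on O1. On the right, the hydroxyl group has become an acetate ester, the acetate has become acetic acid, and the ring has come away as neutral methylimidazole. Comparing the two sides, O2-C3 forms and H2-O1 forms, while C3-N7 breaks and O2-H2 breaks.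

The step is an acyl transfer from an acyl imidazolium ion to an alcohol, with a carboxylate taking the proton.

The forecaster saw the structures, the bonds that change, the method and the questions, and no number. The forecaster reasoned that the carbonyl at C3 would be highly electrophilic because the charged nitrogen would be an excellent leaving group. It argued that addition to C3 should need little distortion. The forecaster judged that the main cost would lie in the strongly stabilised ion pair of the reactants. It reasoned that favourable charge annihilation and a very reactive electrophile should both ease the barrier. The forecaster reasoned that acetate would be a much weaker base than an alkoxide, so the proton should not move fully until O2 had bonded substantially to C3. It thought the acidity of O2 would rise sharply with that bonding, and that transfer to O1 would be easy. It expected O2-C3 to be clearly longer than a normal single bond at the transition state. It expected O2-H2 to be stretched only moderately there.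

Now for the calculation. OrbMol v2 (a neural network potential) produced both geometries and energies. The potential imitates ωB97M-V with def2-TZVPD. Every electronic energy holds a correction from a small network taught on similar steps at the potential's target DFT level. The zero is the starting minimum, with gas-phase electronic energy; at the start of the path the molecules form one complex.

The calculation puts the step at a 6.0 kcal/mol barrier. The blind guess of 10.0 kcal/mol for the barrier came out 4.0 kcal/mol too high. For the whole step there is an energy of reaction of -22.2 kcal/mol from one end of the path to the other, with the products still together as one complex. Only one starting conformer and arrangement of the partners was followed.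

Then come the bonds themselves. GFN2-xTB yielded the bond orders, of Wiberg's kind. Take the new link to the acetyl carbon, with O2-C3 measuring 1.37 Å at the path's product end. Beside it stands O2-C3 with a bond order of 0.31 at the saddle, with O2-C3 at 1.96 Å at the saddle. The forecast of 1.80 Å for O2-C3 was 0.16 Å too short.

The bond to the departing ring comes in with C3-N7 at 1.46 Å at the path's start. Set against it is C3-N7 measuring 1.51 Å in the transition state, with C3-N7 with a bond order of 0.83. On the acetate side, the new bond to the proton has H2-O1 at 0.98 Å at the product end. Next to it stands H2-O1 measuring 1.24 Å at the saddle, with H2-O1 with a bond order of 0.39.

That leaves the hydroxyl bond itself, with O2-H2 measuring 1.00 Å at the start of the path. Beside it stands O2-H2 with a bond order of 0.43 at the transition state, with an O2-H2 distance of 1.17 Å in the transition state. The guess of 1.13 Å for O2-H2 turned out 0.04 Å too short. Zero-point energy is left out of the electronic energies, while a hydrogen moves in this step. At the end of this path the imidazole has left the carbon; a shallow tetrahedral adduct on the way is not ruled out at the reference level.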